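A benzene ring and a silyl group sit at the two ends of a three-carbon chain in `Fc1cccc(/[CH:3]=[CH:8]/[CH2:1][SiH3:5])c1`, and the step as drawn turns this molecule into `Fc1cccc([C@H:3]([CH:8]=[CH2:1])[SiH3:5])c1`. The step drawn here, read from left to right, is a 1,3-silyl shift of an allylsilane. The chain of the reactant runs C3, C8, C1. C3 is a vinylic carbon: it carries the ring, one hydrogen and the double bond to C8. C8 carries one hydrogen and links that double bond to C1. C1 is a methylene carbon with two hydrogens, and it holds Si5. Si5 carries three hydrogens, and C1 is the only carbon attached to it. The double bond C8-C3 is drawn E: the ring on C3 and C1 on C8 lie across it from each other. The ring is six-membered, with a fluorine at the position meta to the chain, two ring bonds from the carbon that holds C3. The reacting atoms are Si5 and the three chain carbons. The silyl group passes from one end of the allyl unit to the other: the Si5-C1 bond breaks and the Si5-C3 bond forms. The C8-C3 bond drops to a single bond, and the C1-C8 bond rises to a double bond. The bonds of the fluorinated ring stay as drawn. New in the product are a terminal vinyl group, made up of C8 and C1, and a stereocentre at C3, which now bears the ring, Si5, C8 and one hydrogen. Geometries from B3LYP-D3(BJ)/def2-SVP; on them electronic energies in the gas phase, barriers from the reactant at its lowest located minimum. At B3LYP-D3(BJ)/def2-SVP this step's barrier is 47.9 kcal/mol, at ωB97M-V/def2-TZVP 47.0 kcal/mol: a move by -0.9 kcal/mol. For that change the class's median is -1.4 kcal/mol over 135 steps computed alike; eight of ten lie between -2.7 kcal/mol and 0.0 kcal/mol; this step lies inside that span. The barrier at B3LYP-D3(BJ)/def2-SVP with the class's median added came within 1.4 kcal/mol of the barrier at ωB97M-V/def2-TZVP in eight of ten or more of these steps: allow for as much on a next step of the class. For this step the sum is 46.5 kcal/mol and the barrier at ωB97M-V/def2-TZVP 47.0 kcal/mol: 0.5 kcal/mol apart, within the allowance; without the median added the miss is 0.9 kcal/mol; this step is one of the 135 steps counted.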